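`C[C@@:3]1(c2ccc(C#N)cc2)[CH2:2][C:4](=O)[O:6]1`

The bonds to be broken here are C2-C4 and C3-O6, in the reaction `C[C@@:3]1(c2ccc(C#N)cc2)[CH2:2][C:4](=O)[O:6]1>>C[C:3](c1ccc(C#N)cc1)=[CH2:2].O=[C:4]=[O:6]`. The step drawn here, read from left to right, is a loss of carbon dioxide from a beta-lactone ([2+2] cycloreversion to an alkene).

The reactant `C[C@@:3]1(c2ccc(C#N)cc2)[CH2:2][C:4](=O)[O:6]1` holds a four-membered ring of C3, C2, C4 and O6, and the four bonds of that ring are the four bonds that change. C3 carries no hydrogen: beyond its ring bonds to C2 and O6 it holds a methyl group and a benzene ring, and that benzene ring carries a cyano group para to C3. C3 is a stereocentre, drawn in one configuration. C2 is a methylene carbon between C3 and C4. C4 is the carbonyl carbon of the ring ester, with a double bond to an oxygen outside the ring and single bonds to C2 and O6. O6 is the ring oxygen, bound to C3 and C4. No bond of the methyl group, the benzene ring or the cyano group is among those that change.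

C2-C4 breaks, and C3-O6 breaks. C2-C3 rises to a double bond, and O6-C4 rises to a double bond. Going round the ring, the two kinds of change alternate, and each ring atom stands in one bond of each kind.

The products are two separate molecules. In `C[C:3](c1ccc(C#N)cc1)=[CH2:2]` a terminal methylene carbon, C2, is double-bonded to C3, which bears the methyl group and the benzene ring and is no longer a stereocentre. In `O=[C:4]=[O:6]` C4 bears two double bonds, one to O6 and one to the former carbonyl oxygen.

On geometries from B3LYP-D3(BJ)/def2-SVP throughout: electronic energies in the gas phase, with barriers from the reactant at its lowest located minimum. This step's barrier is 33.2 kcal/mol at B3LYP-D3(BJ)/def2-SVP and 39.2 kcal/mol at ωB97M-V/def2-TZVP: it moves by +6.0 kcal/mol. Of its class 166 steps are computed alike: for them that move has a median of +6.4 kcal/mol, and eight of ten lie between +4.3 kcal/mol and +8.0 kcal/mol: this step lies inside that span. For a next step of this class computed alike: add the class's median to the barrier at B3LYP-D3(BJ)/def2-SVP and allow for 2.1 kcal/mol: so near the sum came to the barrier at ωB97M-V/def2-TZVP in eight of ten or more of these steps. Tried on this step: 39.6 kcal/mol expected, 39.2 kcal/mol found at ωB97M-V/def2-TZVP: off by 0.4 kcal/mol, inside the allowance.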